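Start with the groups on the reacting atoms in `C[C:1]1=[N+:3]([O-:5])CCC1.C/[CH:8]=[CH:2]/[N+](=O)[O-]>>C[C@:1]12CCC[N:3]1[O:5][C@@H:8](C)[C@@H:2]2[N+](=O)[O-]`. The step drawn here, read from left to right, is a 1,3-dipolar cycloaddition of a nitrone to an alkene. The nitrone `C[C:1]1=[N+:3]([O-:5])CCC1` is a five-membered ring of C1, N3 and three methylene carbons. C1 carries a methyl group and is double-bonded to N3, which bears a formal plus charge and holds O5, with a formal minus charge. In the alkene `C/[CH:8]=[CH:2]/[N+](=O)[O-]`, C8 carries a methyl group and one hydrogen, C2 carries the nitro group and one hydrogen, and the two groups are drawn trans across the double bond. The C1-C2 bond forms, joining the methyl-bearing carbon of the nitrone to the nitro-bearing carbon of the alkene. The O5-C8 bond forms, joining the nitrone oxygen to the other alkene carbon. C1-N3 drops to a single bond, and C2-C8 drops to a single bond. In the product `C[C@@H:8]1[O:5][N:3]2CCC[C@:1]2(C)[C@H:2]1[N+](=O)[O-]`, N3 and O5 carry no formal charge. C1, N3, O5, C8 and C2 make up a new five-membered ring, which shares the C1-N3 bond with the original ring. C1, C2 and C8 are stereocentres as drawn. The zero of every barrier is the separated molecules; the structures are the gas-phase ones throughout, and a solvent model is laid on them in single-point calculations; all barriers rest on electronic energies from B3LYP-D3(BJ)/def2-SVP. This step has a barrier of 5.1 kcal/mol in a conductor-like polarizable continuum model of acetonitrile and one of 4.9 kcal/mol in the SMD (solvation model based on density) continuum model of acetonitrile; the shift with the change of model is -0.2 kcal/mol. Taking the 513 counted steps of the class together, the same change of model shifts the barrier by -0.6 kcal/mol in the median, and by -1.0 kcal/mol to -0.1 kcal/mol in eight of ten; this step, itself counted, lies within that span. With a further step of the class in view, the barrier in the SMD model of acetonitrile is estimated as the one in the conductor-like model of acetonitrile less 0.6 kcal/mol; the margin that goes with the estimate is 0.5 kcal/mol (so far does the span reach from its median); the margin takes up the spread of the shift: how near a continuum model comes to a real solvent is another matter; the margin of this class is larger than half of its median shift (0.5 kcal/mol against 0.6 kcal/mol): in eight of ten counted steps the barrier shifts the same way, by -1.0 kcal/mol at one end and -0.1 kcal/mol at the other. Carried out on this step, the rule gives 5.1 kcal/mol less 0.6 kcal/mol, that is 4.5 kcal/mol, and the calculation in the SMD model of acetonitrile has 4.9 kcal/mol, so that 0.4 kcal/mol lies between the two, inside the margin; with nothing taken off the gap would be 0.2 kcal/mol: on this step the rule does worse than leaving the barrier as it is. The path computed for this step runs through the exo saddle point, though the endo one is lower in energy.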